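The step reads as follows, from the thiophene end of the drawing to the metal: `c1csc(-c2ccc3c(n2)CCC[C:2]3=[O:7])c1.[IrH+:1]<-1<-2<-3<-4<-5(<-[cH]6[cH]5[cH-]2[cH]3[cH]46)[N:5](CC[NH2:6]1)S(c1ccc(C)cc1)(=O)=O>>c1csc(-c2ccc3c(n2)CCC[C@H:2]3[OH:7])c1.[Ir+:1]<-1<-2<-3<-45([NH:6]CC[N:5]5S(=O)(=O)c5ccc(cc5)C)<-[cH-]5[cH]1[cH]4[cH]2[cH]53`. From the thiophene ring, a bond leads to the pyridine carbon beside the ring nitrogen, and the pyridine ring shares an edge with a carbocycle that holds the carbonyl carbon C2, bonded to O7 and directly to the pyridine ring. In the other partner, Ir1 holds H1, N5 and N6, and N6 holds H6. In the starting complex Ir1 bears cyclopentadienyl and a tosylated ethylenediamine. An arrow shows a ligand atom that lends electrons to the metal, and arrows from neighbouring carbons stand for one side-on hold, and the charges drawn on the metal and on its ring cancel, and the complex is neutral. The drawing shows a transfer of two hydrogens, one from iridium and one from nitrogen, to a carbonyl group. As the drawing has it, C2-H1 and O7-H6 form while Ir1-H1 and N6-H6 break. OrbMol v2 (a neural network potential) gave both energies and geometries. At the start and at the end the two drawn molecules form one complex.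

The forecaster had the structures, the type of step, the method and a remark on the start, but no number. The forecaster judged the hydride electron-rich, as the ring ligand and the chelate both donated to iridium, though the unsubstituted ring gave less than a permethylated one and left the hydride somewhat less eager to go. The tosyl group, it noted, made N5 a weak donor while acidifying the neighbouring framework, and N6 carried the acidic H6. It took the start for a hydrogen-bonded encounter complex with H6 already engaged to O7, which added a little to the barrier counted from it. It also held that the electron-poor pyridine ring, bearing its thienyl group, made C2 a fairly good hydride acceptor and eased the charge building on O7, and on these grounds it settled on a modest barrier. The transfer, it reasoned, ran in concert but out of step, with H1 ahead of H6, leaving Ir1-H1 stretched only a little and C2-H1 still long at the saddle point. For the overall energy it set a strong new carbon-hydrogen bond and an alcohol still hydrogen-bonded to the amido nitrogen against lost conjugation and an unsaturated metal, relieved in part by donation from N6, and it arrived at a step a little uphill.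

The calculated geometry opens the account, beginning with how the partners sit. In the arrangement computed, the aromatic ring on C2 points away from the ring ligand of Ir1. Attention then passes to the atoms that move. Ir1-H1 goes from 1.58 Å at the start to 1.84 Å at the saddle point, and the guess for Ir1-H1 at the saddle, 1.72 Å, lay 0.12 Å too short. At the transition state C2-H1 is 1.24 Å, at the end 1.10 Å, and the guess of 1.55 Å for C2-H1 in the transition structure ended up 0.31 Å too long. The angle Ir1-H1-C2 is 150° at the saddle point. At the saddle point the hydride lies nearer to carbon than to the metal but still bridges both, and the proton is on the move. N6-H6 passes from 1.02 Å at the start to 1.24 Å in the transition state. No length is given for O7-H6 in the transition state, where the method is less certain; at the end O7-H6 comes to 0.97 Å. The remaining distances complete the geometry. O7-C2 is 1.22 Å at the start, 1.33 Å at the saddle and 1.42 Å at the end. Ir1-N6 goes from 2.14 Å through 2.08 Å in the transition state to 1.92 Å, and Ir1-N5 runs from 2.11 Å at the start to 2.07 Å at the saddle and to 2.04 Å at the end.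

The energies come last. OrbMol v2 imitates ωB97M-V/def2-TZVPD, and a small network trained at that level on similar steps corrected the electronic energies. Electronic energies include no zero-point energy, while a hydrogen moves in this step. The measure is gas-phase electronic energy, from the first minimum. The climb from there meets an activation barrier of 24.4 kcal/mol. The barrier counts from one arrangement and conformer of the partners, and a lower one may exist. For the barrier the guess stood at 9.5 kcal/mol, 14.9 kcal/mol too low. The second minimum sits 11.4 kcal/mol above the first, which leaves an activation barrier of 13.0 kcal/mol for the way back. On end minus start the forecaster named 2.0 kcal/mol, which is 9.4 kcal/mol too low.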